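`[CH2:8]=[CH:5][CH:7]=[CH2:3].CC(=O)OC[CH:1]=[O:6]`

What does a methylsulfonyl group on C8 do to the barrier and the transition state of the cycloaddition `[CH2:8]=[CH:5][CH:7]=[CH2:3].CC(=O)OC[CH:1]=[O:6]>>CC(=O)OC[C@@H:1]1[CH2:8][CH:5]=[CH:7][CH2:3][O:6]1`, whose substituted counterpart is `CS(=O)(=O)/[CH:8]=[CH:5]/[CH:7]=[CH2:3].CC(=O)OC[CH:1]=[O:6]>>CC(=O)OC[C@@H:1]1[C@H:8](S(C)(=O)=O)[CH:5]=[CH:7][CH2:3][O:6]1`?

Two bonds form, C8-C1 and C3-O6, and no bond breaks outright. C1-O6 drops to a single bond, C8-C5 drops to a single bond, C7-C3 drops to a single bond, and C5-C7 rises to a double bond. Four atoms of the diene and two of the aldehyde enter the new ring. The product of the hydrogen member, `CC(=O)OC[C@@H:1]1[CH2:8][CH:5]=[CH:7][CH2:3][O:6]1`, is a ring of six atoms, O6, C1, C8, C5, C7 and C3, with the acetoxymethyl group on C1. The product of the methylsulfonyl member, `CC(=O)OC[C@H:1]1[O:6][CH2:3][CH:7]=[CH:5][C@H:8]1S(C)(=O)=O`, has the same ring and carries the methylsulfonyl group on C8, next to C1.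

The one change therefore sits directly on an atom that gains a bond. C3, at the other end of the diene, carries two hydrogens in both members. Two questions stand open. Does the group alter the barrier, and in which direction? Do the two forming bonds respond alike, or does C8-C1 respond differently from C3-O6?

For the energies, unless the sentence names something else, read every energy as electronic energy at ωB97M-V/def2-TZVP on geometries from B3LYP-D3(BJ)/def2-SVP in the gas phase and every barrier as measured from the separated molecules. In the calculation, going from the hydrogen member to the methylsulfonyl member lowers the barrier in electronic energy above the separated molecules at ωB97M-V/def2-TZVP//B3LYP-D3(BJ)/def2-SVP in the gas phase by 2.8 kcal/mol, from 23.5 kcal/mol to 20.7 kcal/mol.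

Now the transition states. In each, the reacting atoms form a ring of six atoms, and each is endo. The group stands on C8. The bond to ask about next is C8-C1. How long is it at each saddle point? In the optimised structures, C8-C1 at the transition state of the methylsulfonyl member, 2.11 Å, is longer than that bond at the transition state of the hydrogen member, 2.04 Å. And how long is C3-O6, the bond at the other end of the diene? Here C3-O6 at the transition state of the hydrogen member, 2.06 Å, is longer than that bond at the transition state of the methylsulfonyl member, 1.94 Å.

Bond progress comes next, and bond orders are Wiberg bond orders in the IAO basis, at B3LYP-D3(BJ)/def2-SVP. How far have the new bonds come? The mean share of their change in bond order that the two forming bonds have made at the transition state of the hydrogen member, 41%, and that at the transition state of the methylsulfonyl member, 43%, are about the same. Within the methylsulfonyl member, at the transition state of the methylsulfonyl member, C3-O6 and C8-C1 are about equally far along. How evenly do the new bonds change in the two members? The synchronicity at the transition state of the methylsulfonyl member, 1.00, is larger than that at the transition state of the hydrogen member, 0.85. Where do the saddle points stand on the path as a whole? The transition state is central in both members.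

Where does the step end? For the whole step, the reaction energy in electronic energy between the separate, relaxed molecules of the two sides at ωB97M-V/def2-TZVP//B3LYP-D3(BJ)/def2-SVP in the gas phase for the hydrogen member, -27.8 kcal/mol, is higher than that for the methylsulfonyl member, -30.5 kcal/mol.

Does the barrier go along with the C8-C1 distance at the transition state?

In this pair the lower barrier in electronic energy above the separated molecules at ωB97M-V/def2-TZVP//B3LYP-D3(BJ)/def2-SVP in the gas phase goes with the longer C8-C1 distance at the transition state.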